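Student: What happens to a computed barrier on the way from electronic energy to free energy, and does it go the same way in two quite different reactions?

Tutor: Let us start from the bonds that form or break, and for that we need the drawings. Look at `C[C@@H:8]([C:13]#[N:11])[CH2:12][CH3:4]>>[CH2:4]=[CH2:12].C[CH:8]=[C:13]=[NH:11]`, the first reaction. Three bonds are made or unmade in it. N11-H4 forms. C4-H4 breaks, and C12-C8 breaks too. Alongside these, C4-C12 rises to a double bond and C8-C13 rises to a double bond. The triple bond of the cyano group is drawn double on the product side.

Now the molecule itself. The reactant `[CH3:4][CH2:12][C@@H:8](C)[C:13]#[N:11]` is a nitrile with a saturated carbon chain. C8 is a stereocentre and bears a methyl group, the cyano group made of C13 and N11, and an ethyl group made of C12 and C4. H4 is one of the hydrogens on C4, the outer end of the ethyl group. It passes to the nitrogen N11, and the two ethyl carbons depart in the form of ethene, `[CH2:4]=[CH2:12]`. What remains is `C[CH:8]=[C:13]=[NH:11]`. In it C8, C13 and N11 are joined by two double bonds in a row, the nitrogen carries H4, and C8 is a stereocentre no longer. At the transition state the reacting atoms form a ring of six atoms: N11, H4, C4, C12, C8 and C13.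

Now look at `O=CC[C@@H:6]1[O:7][CH2:1]1>>O=CC[CH2:6][O+:7]=[CH-:1]`, the second reaction. Here again three bonds are made or unmade. C6-H1 forms. C1-H1 breaks, and C6-C1 breaks. C1-O7 rises to a double bond. The reactant `O=CC[C@H:6]1[CH2:1][O:7]1` is an epoxide, a three-membered ring of C6, O7 and C1. C6 is a stereocentre and carries a side chain of one methylene group and an aldehyde group. C1 is the methylene carbon of the ring, and H1 is one of its two hydrogens. H1 passes to the neighbouring ring carbon C6. With C6-C1 lost, the ring is open. The product `O=CC[CH2:6][O+:7]=[CH-:1]` is an open chain in which O7 is drawn with a positive formal charge and C1 with a negative one. C1 keeps a single hydrogen, C6 now holds two hydrogens and has stopped being a stereocentre, and the aldehyde group stands unchanged at the far end. At the transition state three of the four named atoms form a ring, and a bond that changes lies outside it.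

Where are the two alike, read off the drawings alone? Each starts from one neutral molecule with one stereocentre. Each gives up one carbon-hydrogen bond and one carbon-carbon bond, and each makes one new bond to the hydrogen that travels. Where do they part? In one the hydrogen ends on nitrogen, in the other on carbon. One starts from an open chain, the other from a small ring with oxygen in it. One ends in products drawn without formal charges, the other in a product drawn with two. The spectator groups differ too, a methyl group here and an aldehyde chain there. Among all these points there is one that we keep in view: the first reaction turns one molecule into two, the second reaction one into one; in both a hydrogen is among the atoms whose bonds form or break.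

How high is each barrier, and in which kind of energy? The conventions come before the numbers.

Each barrier is counted from the minimum at the reactant end of the path; all stand at ωB97M-V/def2-TZVP on geometries from B3LYP-D3(BJ)/def2-SVP in the gas phase. Zero-point and thermal terms come from the frequencies at B3LYP-D3(BJ)/def2-SVP, at 298.15 K.

The barrier of the first reaction, kind by kind, in kcal/mol: 72.6 (electronic energy), 67.6 (with zero-point energy), 67.4 (enthalpy), 67.9 (free energy, harmonic, 1 atm), 67.9 (free energy, low modes after Grimme, 1 M). From electronic energy to free energy, the second reaction's barrier in kcal/mol reads 77.6, 74.3 (zero-point energy added), 74.3 (enthalpy), 74.3 (free energy, harmonic, 1 atm), 74.2 (free energy, low modes after Grimme, 1 M).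

Let us walk along the kinds of energy in turn. What does the zero-point energy do? In the calculation, adding zero-point energy moves the first reaction's barrier by -5.0 kcal/mol and the second reaction's by -3.3 kcal/mol: the first reaction's step is the lower by 1.7 kcal/mol. What comes between enthalpy and free energy? Here going from enthalpy to free energy (harmonic, 1 atm) moves the first reaction's barrier by +0.5 kcal/mol and the second's by 0.0 kcal/mol: about the same step in both. Then the standard state changes.

Moving the standard state from 1 atm to 1 M leaves both free-energy barriers as they are: in each reaction one species goes in and one saddle point comes out.

How does each zero-point step stand among other computed reactions of its own kind? For the nitrile, the first reaction's zero-point step, -5.0 kcal/mol, lies between the first and the last tenth of the 1,588 computed reactions in which one molecule ends as more: median -4.2 kcal/mol, first and last tenth -6.1 kcal/mol and -2.3 kcal/mol. For the epoxide, among the 5,363 computed reactions in which one molecule stays one the zero-point step has a median of -2.2 kcal/mol and its first and last tenth at -3.9 kcal/mol and -0.9 kcal/mol: the second reaction's, -3.3 kcal/mol, lies between these two tenths. What has become of the gap between the two by the end of the walk? Set side by side, in electronic energy the second reaction's barrier is the higher by 5.0 kcal/mol, in free energy (low modes after Grimme, 1 M) by 6.3 kcal/mol: the gap has grown by 1.3 kcal/mol. And how common is this among many such pairs? Counted over them, as in 73 of 100 pairs of this kind, the reaction whose molecule ends as more has the lower zero-point step.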